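What sits on the reacting atoms? The ring of `O=[S:6]1(=O)[CH2:8][CH:4]=[CH:1][C@H:7]1Br` has five members. S6 carries two oxygens, C7 carries a bromine and one hydrogen, C8 carries two hydrogens, and C4 and C1 share the ring's double bond. C7-S6 and C8-S6 both break, C8-C4 rises to a double bond, C1-C7 rises to a double bond, and C4-C1 drops to a single bond. The products are `O=S=O` and `C=C/C=C\Br`.

What does the bromine do to the exit of sulfur dioxide? The forecaster reasoned that it would stabilise the partial radical or allylic character developing at C7. It also thought that polarisation would weaken the bond from C7 to sulfur in the ground state. The barrier was expected to sit a little below that of the ring without bromine.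

And what of the balance of the whole step? The forecaster argued that splitting one molecule into two would cost the two bonds to sulfur. It reasoned that conjugation and the framework of free sulfur dioxide would pay back part of that cost. The step should stay uphill in electronic energy, and the bromine on the diene was expected to add slightly to the cost.

Before any number, the terms of the count need fixing: the level is ωB97M-V/def2-TZVP//B3LYP-D3(BJ)/def2-SVP in the gas phase and the energies are given in electronic energy, unless something else is named; a barrier is counted from the reactant at its lowest located minimum. How high, then, does the saddle point stand? The calculation arrives at a barrier of 36.3 kcal/mol in electronic energy above the reactant at its lowest located minimum at ωB97M-V/def2-TZVP//B3LYP-D3(BJ)/def2-SVP in the gas phase. The blind forecast of 31.0 kcal/mol for the barrier in electronic energy above the reactant at its lowest located minimum at ωB97M-V/def2-TZVP//B3LYP-D3(BJ)/def2-SVP in the gas phase was 5.3 kcal/mol too low.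

Does the starting point of the count change the answer? The minimum at the end of the path is a zero of its own, and from there one reads a barrier of 36.2 kcal/mol in electronic energy above the minimum at the reactant end of the path at ωB97M-V/def2-TZVP//B3LYP-D3(BJ)/def2-SVP in the gas phase.

How much hangs on the level, with the geometries left as they are? On the geometries optimised at B3LYP-D3(BJ)/def2-SVP, the saddle point's and those of the minima on both sides, the barrier in electronic energy above the reactant at its lowest located minimum in the gas phase comes to 21.7 kcal/mol at B3LYP-D3(BJ)/def2-SVP, 30.3 kcal/mol at ωB97X-D/def2-SVP, 36.4 kcal/mol at ωB97X-D/def2-TZVP and 36.3 kcal/mol at ωB97M-V/def2-TZVP. How far does the barrier move from the geometry's own level? Set against B3LYP-D3(BJ)/def2-SVP, ωB97X-D/def2-SVP//B3LYP-D3(BJ)/def2-SVP raises the barrier, counted from the reactant at its lowest located minimum, by 8.6 kcal/mol, both in electronic energy in the gas phase. Likewise, set against B3LYP-D3(BJ)/def2-SVP, ωB97X-D/def2-TZVP//B3LYP-D3(BJ)/def2-SVP raises the barrier, counted from the reactant at its lowest located minimum, by 14.7 kcal/mol, both in electronic energy in the gas phase.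

One question remains, the balance between the two sides, and there the calculation puts a reaction energy in electronic energy between the separate, relaxed molecules of the two sides at ωB97M-V/def2-TZVP//B3LYP-D3(BJ)/def2-SVP in the gas phase that comes to 12.7 kcal/mol. The blind forecast of 16.0 kcal/mol for the reaction energy in electronic energy between the separate, relaxed molecules of the two sides at ωB97M-V/def2-TZVP//B3LYP-D3(BJ)/def2-SVP in the gas phase was 3.3 kcal/mol too high.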